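Student: What actually happens to the ring in this step: `Clc1cccc([C@H:9]2[CH:8]=[CH:4][O:3]2)c1>>Clc1cccc(/[CH:9]=[CH:8]/[CH:4]=[O:3])c1`?

Tutor: How far must the bond between O3 and C9 stretch before the system stands at its saddle point? Let us work towards that from the drawing, one atom at a time. The drawn ring on the left has four atoms. Going round it, O3 is joined to C4, C4 carries a double bond to C8, C8 is joined to C9, and C9 closes the ring back to O3. C4 and C8 each carry one hydrogen. C9 carries a hydrogen and a phenyl ring, and that phenyl ring has a chlorine meta to C9. On the right the chain is open: C9 is double-bonded to C8, C8 is singly bonded to C4, and C4 is double-bonded to O3.

As drawn, from left to right, this step is a four-electron ring opening of a 2H-oxete.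

Now compare the two sides bond by bond. One bond breaks: O3-C9. O3-C4 rises to a double bond, and C8-C9 rises to a double bond as well. C4-C8 drops to a single bond. No new bond forms between atoms that were apart. That leaves several questions. What does the breaking bond look like at the saddle point? Where do the three other bonds stand there? Does O3 take up charge as it lets go of C9? And how high is the climb?

Charges are IAO charges and bond orders are Wiberg bond orders in the IAO basis, at B3LYP-D3(BJ)/def2-SVP.

Start with the length. The optimised structures have O3-C9 at 1.47 Å at the reactant end of the path and O3-C9 at 1.97 Å at the transition state. For the bond that breaks, the saddle point has O3-C9 with a bond order of 0.51, and O3-C9 stands at 48% of its change in bond order. The three remaining bonds on our list appear as O3-C4 with a bond order of 1.35, C8-C9 with a bond order of 1.18 and C4-C8 with a bond order of 1.55.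

Where between the two ends does this structure lie? The saddle point is central, and the path runs in one stage.

Turn next to the oxygen, comparing the same atom at both points. The calculation has O3 with a charge of -0.37 e at the reactant end of the path and O3 with a charge of -0.43 e at the transition state. The carbon at the other end of the breaking bond appears as C9 with a charge of 0.11 e at the reactant end of the path and C9 with a charge of 0.08 e at the transition state.

That brings us to the energy, and one convention comes first: energies are given in electronic energy with zero-point energy at ωB97M-V/def2-TZVP//B3LYP-D3(BJ)/def2-SVP in the gas phase, unless something else is named, and a barrier is counted from the minimum at the reactant end of the path. The calculation gives a 20.1 kcal/mol barrier in electronic energy with zero-point energy above the minimum at the reactant end of the path at ωB97M-V/def2-TZVP//B3LYP-D3(BJ)/def2-SVP in the gas phase. And where does the open chain end up? The computed step closes with a -27.0 kcal/mol reaction energy in electronic energy with zero-point energy between the minima at the two ends of the path at ωB97M-V/def2-TZVP//B3LYP-D3(BJ)/def2-SVP in the gas phase.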